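`COC[C@H:3]1[CH:5]=[N:2][CH2:1]1`

The bonds to be made and broken are four, C3-C1, C3-C5, N2-C1 and C5-N2, and all of them stand in `COC[C@H:3]1[CH:5]=[N:2][CH2:1]1>>COC/[CH:3]=[CH:5]\[N:2]=[CH2:1]`. The step drawn here, read from left to right, is a four-electron ring opening of a 1-azetine.

The reactant, `COC[C@H:3]1[CH:5]=[N:2][CH2:1]1`, has four atoms in its ring: C3, C5, N2 and C1, with C1 joined back to C3. C5 and N2 share the one double bond of the ring, a carbon-nitrogen double bond. C5 bears a single hydrogen, N2 bears nothing beyond its two ring neighbours, and C1 is a methylene carbon with two hydrogens. C3 is the one stereocentre of the molecule. It bears a hydrogen and a methoxymethyl side chain, in which a methylene links C3 to the ether oxygen and a methyl group caps that oxygen. None of the side chain's atoms carries a label, and none of its bonds is among those that change.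

C3-C1 breaks, and that opens the ring. No atom takes on a new bonding partner, and no hydrogen changes its place. The product, `[CH2:1]=[N:2]/[CH:5]=[CH:3]\COC`, is an open chain. In it C3-C5 rises to a double bond, N2-C1 rises to a double bond, and C5-N2 drops to a single bond. C1 is now a terminal methylene on nitrogen. C3 bears its hydrogen and the side chain, and the stereocentre is gone. As drawn, the side chain on C3 and the nitrogen on C5 stand on the same side of the new carbon-carbon double bond.

In this class one molecule passes through the saddle point; level, geometries and harmonic frequencies: B3LYP-D3(BJ)/def2-SVP; an ideal gas, 298.15 K, 1 atm; barriers count from the reactant at its lowest located minimum. Added here are the changes in zero-point energy and thermal enthalpy and the entropy term, which is minus the temperature times the change in entropy. In electronic energy 35.1 kcal/mol, in free energy 33.9 kcal/mol: this reaction's correction comes to -1.2 kcal/mol. In the 329 reactions counted for this class the median correction is -1.6 kcal/mol, four in five from -2.4 kcal/mol to -1.1 kcal/mol; here it lies inside that range. For a further reaction of the class: its electronic barrier less 1.6 kcal/mol, margin 0.8 kcal/mol: enough in at least four of five counted reactions. For this reaction the median correction gives 33.5 kcal/mol, the computed barrier 33.9 kcal/mol: a gap of 0.4 kcal/mol, inside the margin.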